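`COCc1ccc([C:6]#[N+:7][S-:4])cc1.C[CH:3]=[CH2:8]`

Which groups sit on or next to the reacting atoms? A benzene ring bearing a methoxymethyl group sits on C6, and a methyl group and one hydrogen sit on C3, in the reaction `COCc1ccc([C:6]#[N+:7][S-:4])cc1.C[CH:3]=[CH2:8]>>COCc1ccc([C:6]2=[N:7][S:4][CH2:8][C@@H:3]2C)cc1`.

The step drawn here, read from left to right, is a 1,3-dipolar cycloaddition of a nitrile sulfide to an alkene.

What is each molecule? The nitrile sulfide `COCc1ccc([C:6]#[N+:7][S-:4])cc1` holds the chain of C6, N7 and S4. C6 is triple-bonded to N7, N7 carries the formal positive charge, and S4, at the end of the chain, carries the formal negative charge. Its benzene ring has two substituents, para to each other: C6 on one ring carbon and the methoxymethyl group on the ring carbon opposite. The alkene `C[CH:3]=[CH2:8]` is propene, with C3 and C8 joined by a double bond. C8 is the methylene end, with two hydrogens.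

Which bonds change? Two bonds form between the two molecules. C6-C3 forms between the nitrile carbon and the alkene carbon that bears the methyl group. S4-C8 forms between the sulfur and the methylene end. Within the nitrile sulfide, C6-N7 drops to a double bond. Within the alkene, C3-C8 drops to a single bond. No bond is drawn as breaking.

What is new in the product? `COCc1ccc([C:6]2=[N:7][S:4][CH2:8][C@@H:3]2C)cc1` holds a five-membered ring of one nitrogen, one sulfur and three carbons. The formal charges of N7 and S4 are gone, and C3 is now a stereocentre, drawn in one configuration.

Both barriers are electronic energies in the gas phase, counted from the separated molecules, on geometries from B3LYP-D3(BJ)/def2-SVP.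

+4.4 kcal/mol: by so much this step's barrier moves from B3LYP-D3(BJ)/def2-SVP, 6.4 kcal/mol, to ωB97M-V/def2-TZVP, 10.8 kcal/mol.

Of its class 453 steps are computed alike: for them that move has a median of +5.1 kcal/mol, and eight of ten lie between +4.1 kcal/mol and +6.2 kcal/mol: this step lies inside that span.

A next step of this class computed alike: its barrier at B3LYP-D3(BJ)/def2-SVP plus the class's median, give or take 1.1 kcal/mol, is what to expect at ωB97M-V/def2-TZVP: it held in eight of ten or more of these steps.

This step's own sum, 11.5 kcal/mol, misses its barrier at ωB97M-V/def2-TZVP by 0.7 kcal/mol: within the allowance.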